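`CN(C)C(=O)[CH:5]=[N+:2]=[N-:9].CC(=O)[C:7]#[CH:3]`

Take the ring of five reacting atoms at the saddle point: C5, N2, N9, C3 and C7. Which molecules supply them? Here is the reaction as drawn: `CN(C)C(=O)[CH:5]=[N+:2]=[N-:9].CC(=O)[C:7]#[CH:3]>>CC(=O)[C:7]1=[CH:3][N:9]=[N:2][C@@H:5]1C(=O)N(C)C`. The step drawn here, read from left to right, is a 1,3-dipolar cycloaddition of a diazo compound to an alkyne.

Start on the left, with the diazo compound. What does C5 carry? One hydrogen and a dimethylamide group, attached through its carbonyl carbon, and C5 is doubly bonded to N2. N2 bears the formal positive charge and is doubly bonded in turn to N9, the terminal nitrogen, which bears the formal negative charge. That gives you a chain of three atoms, C5, N2 and N9, with carbon at one end and nitrogen at the other.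

Now the alkyne. C7 and C3 share the triple bond. C3 is the terminal carbon and carries one hydrogen; C7 carries an acetyl group, attached through its carbonyl carbon.

Which ends meet? Read the labels: C5 joins C7, the carbon with the acetyl group, and N9 joins C3, the carbon with the hydrogen. Two new bonds form, C5-C7 and N9-C3. C5-N2 drops to a single bond. C7-C3 drops from a triple to a double bond. And N2-N9? It is drawn as a double bond on both sides of the arrow, so the drawing gives you no change to read there.

What stands on the right? A new five-membered ring, with both formal charges gone. C5 is now a drawn stereocentre bearing its hydrogen and the dimethylamide group, C7 bears the acetyl group, and C3 bears its hydrogen.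

Counted from the separated molecules; in this class two molecules meet at the saddle point; all at B3LYP-D3(BJ)/def2-SVP, geometries and harmonic frequencies too, as ideal gases at 298.15 K and 1 atm each. From electronic to Gibbs free energy a barrier adds three changes: zero-point energy, thermal enthalpy, and entropy times minus the temperature. The barrier goes from 8.2 kcal/mol in electronic energy to 22.1 kcal/mol in free energy: by +13.9 kcal/mol. Two molecules become one unit at the saddle point, so free motion turns into vibration: the entropy term alone comes to +13.1 kcal/mol. Four in five of 227 counted reactions of the class show a correction from +11.6 kcal/mol to +14.4 kcal/mol, median +12.8 kcal/mol; here it lies inside that range. Among these reactions a correction of +12.8 kcal/mol brought the electronic barrier to the one in free energy, within a margin of 1.6 kcal/mol, in at least four cases in five. For this reaction the sum is 21.0 kcal/mol, the computed barrier 22.1 kcal/mol: a gap of 1.1 kcal/mol, inside the margin.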